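Before any number is trusted, what do the drawings alone show? The first partner, `N[N:4](N)[CH3:2]`, has a central nitrogen N4 that carries the methyl carbon C2 and two amino groups. The second, `N[CH:9]=[O:3]`, has a carbonyl carbon C9 that bears one hydrogen and one amino group and is doubly bonded to the oxygen O3. In the product `N[CH:9]([O:3][CH3:2])[N:4](N)N`, C9 holds four single bonds: to its hydrogen, to its own amino group, to O3 and to N4. The methyl carbon C2 now sits on O3.

Reading the two sides against each other gives the list of changes. N4-C9 forms. C2-O3 forms. C2-N4 breaks. C9-O3 drops to a single bond. The reacting atoms N4, C9, O3 and C2 form a ring of four atoms at the transition state.

What has to be known? Where on the path does the transition state lie? Does the nitrogen attach to the carbonyl carbon while the methyl group travels, or do these events come one after the other? How high is the barrier?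

Two conventions are needed to make any answer readable. On bond orders: by bond order is meant the Wiberg bond order in the IAO basis. On energies: what follows is electronic energy at B3LYP-D3(BJ)/def2-SVP in the gas phase wherever nothing else is named, with each barrier counted from the complex of the two partners.

Start at the reactant end, and look at the distance from N4 to the carbonyl carbon, at the gap between the methyl carbon and the oxygen, and at the bond that holds the methyl group. In the calculation, 1% into the stretch of the path in which the bonds change, the electronic energy at B3LYP-D3(BJ)/def2-SVP in the gas phase stands at 11.4 kcal/mol above the complex of the two partners; N4-C9 is 2.22 Å long (bond order 0.16), C2-O3 is 2.94 Å long (0.01), C2-N4 is 1.45 Å long (1.00).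

The next thing a sceptic wants is the sequence itself, stated and not inferred. As for N4-C9 and the bond that is given up, along the path N4-C9 changes before C2-N4. As for the two new bonds, along the path C2-O3 lags behind N4-C9.

Where is the top? According to the computed path, the transition state lies at 74% of the stretch of the path in which the bonds change. The things to inspect there are the same three contacts, above all the two distances from the methyl carbon, one to the nitrogen and one to the oxygen. At that place, 74% into the stretch of the path in which the bonds change, the electronic energy at B3LYP-D3(BJ)/def2-SVP in the gas phase stands at 74.1 kcal/mol above the complex of the two partners; N4-C9 is 1.54 Å long (bond order 0.81), C2-O3 is 2.10 Å long (0.40), C2-N4 is 2.11 Å long (0.42).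

How high, then, is the barrier, and does the figure depend on the method? The path's own top corresponds to a 74.1 kcal/mol barrier in electronic energy above the complex of the two partners at B3LYP-D3(BJ)/def2-SVP in the gas phase. A single-point energy on the same geometries yields a 77.0 kcal/mol barrier in electronic energy above the complex of the two partners at ωB97M-V/def2-TZVP//B3LYP-D3(BJ)/def2-SVP in the gas phase.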